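Start with the groups on the reacting atoms, in the drawing `FC(F)(F)[C:8](=[CH2:5])[CH-:6][N+:9]#[C:7]C1CCCC1>>FC(F)(F)[C:8]1=[CH:6][N:9]=[C:7](C2CCCC2)[CH2:5]1`. C8 carries the trifluoromethyl group and is double-bonded to the methylene end C5. C8 is also bonded to C6, which has one hydrogen and the formal negative charge. C6 is bonded to N9, which has the formal positive charge and a triple bond to C7, and C7 carries the cyclopentyl ring. So C5 and C7 are the two carbon ends of the chain, and they are the atoms that meet. C7-C5 forms as the new bond. C6-C8 rises to a double bond, and C8-C5 drops to a single bond in the same step. C7-N9 is drawn triple on the left and double on the right. The drawn product has a new five-membered ring, beside the cyclopentyl ring.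

The step drawn here, read from left to right, is a 1,5-electrocyclisation of a C-vinyl nitrile ylide.

What do I write down as the barrier of this step? One saddle point, but which kind of energy goes with the number? How far does the number move with each term added to the bare electronic energy? Does the handling of the low modes move it? Does the standard state move it? And where does the step end up?

Energies are given in electronic energy at ωB97M-V/def2-TZVP//B3LYP-D3(BJ)/def2-SVP in the gas phase and a barrier is counted from the reactant at its lowest located minimum, unless something else is named. Start with the plain case: the step has a barrier of 10.2 kcal/mol at ωB97M-V/def2-TZVP//B3LYP-D3(BJ)/def2-SVP in the gas phase, in electronic energy, above the reactant at its lowest located minimum.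

Now add the vibrations, one term at a time. With zero-point energy included, the saddle point sits at a barrier of 9.6 kcal/mol at ωB97M-V/def2-TZVP//B3LYP-D3(BJ)/def2-SVP in the gas phase, in electronic energy with zero-point energy, above the reactant at its lowest located minimum. As a shift, the barrier, counted from the reactant at its lowest located minimum, moves by 0.6 kcal/mol when electronic energy with zero-point energy takes the place of electronic energy at B3LYP-D3(BJ)/def2-SVP in the gas phase: the two values count as about the same.

Enthalpy is the next kind of energy, and here the step has a barrier of 9.2 kcal/mol at ωB97M-V/def2-TZVP//B3LYP-D3(BJ)/def2-SVP in the gas phase, in enthalpy, above the reactant at its lowest located minimum.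

Free energy comes after that, with all modes harmonic: the step shows a barrier of 8.7 kcal/mol at ωB97M-V/def2-TZVP//B3LYP-D3(BJ)/def2-SVP in the gas phase, in free energy (harmonic, 1 atm), above the reactant at its lowest located minimum. Written as a shift, the barrier, counted from the reactant at its lowest located minimum, falls by 1.5 kcal/mol when free energy (harmonic, 1 atm) takes the place of electronic energy at B3LYP-D3(BJ)/def2-SVP in the gas phase.

What happens when the low modes get their own treatment? The step then has a barrier of 9.3 kcal/mol at ωB97M-V/def2-TZVP//B3LYP-D3(BJ)/def2-SVP in the gas phase, in free energy (low modes after Grimme, 1 atm), above the reactant at its lowest located minimum. Seen as a shift, the barrier, counted from the reactant at its lowest located minimum, moves by 0.9 kcal/mol when free energy (low modes after Grimme, 1 atm) takes the place of electronic energy at B3LYP-D3(BJ)/def2-SVP in the gas phase: the two values count as about the same.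

That leaves the standard state. For a dissolved species, the standard state of a free energy is the reference concentration at which that species is counted, where a gas is counted at a reference pressure.

Switching to that reference, the harmonic treatment gives a barrier of 8.7 kcal/mol at ωB97M-V/def2-TZVP//B3LYP-D3(BJ)/def2-SVP in the gas phase, in free energy (harmonic, 1 M), above the reactant at its lowest located minimum. With the low modes treated apart, the step has a barrier of 9.3 kcal/mol at ωB97M-V/def2-TZVP//B3LYP-D3(BJ)/def2-SVP in the gas phase, in free energy (low modes after Grimme, 1 M), above the reactant at its lowest located minimum.

Last, where the step leads.

The step has a reaction energy of -41.0 kcal/mol at B3LYP-D3(BJ)/def2-SVP in the gas phase, in electronic energy, between the minima at the two ends of the path.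

It shows a reaction energy of -50.0 kcal/mol at ωB97M-V/def2-TZVP//B3LYP-D3(BJ)/def2-SVP in the gas phase, in electronic energy, between the minima at the two ends of the path.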